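The case begins with two small molecules whose ends are plainly unequal. In `C[C:7]#[N+:4][O-:5]` a chain of three atoms, C7, N4 and O5, carries a methyl group on C7; N4 bears the formal positive charge and O5 the formal negative one. The partner, the alkene `COC(=O)[C:1](Cl)=[CH2:9]`, has a chlorine and the ester group on C1, while C9 is a bare methylene end.

Each end of the three-atom chain needs a partner, and the alkene offers two ends, so two orientations can be drawn. In either one, two new bonds close a ring of five atoms, C9-C1 drops to a single bond, and C7-N4, drawn as a triple bond, ends as a double bond. The path named substituted carbon at oxygen forms C7-C9 and O5-C1, as in `C[C:7]#[N+:4][O-:5].COC(=O)[C:1](Cl)=[CH2:9]>>COC(=O)[C@@:1]1(Cl)[O:5][N:4]=[C:7](C)[CH2:9]1`; its ring is `COC(=O)[C@:1]1(Cl)[CH2:9][C:7](C)=[N:4][O:5]1`, with C1 bonded to the ring oxygen. The path named substituted carbon at carbon forms C7-C1 and O5-C9, as in `C[C:7]#[N+:4][O-:5].COC(=O)[C:1](Cl)=[CH2:9]>>COC(=O)[C@:1]1(Cl)[C:7](C)=[N:4][O:5][CH2:9]1`; its ring is `COC(=O)[C@@:1]1(Cl)[CH2:9][O:5][N:4]=[C:7]1C`, with C1 bonded to C7 and the methylene end bonded to the ring oxygen.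

From these structures one would expect the orbitals at the reacting ends to matter. The forecaster reasoned that the ester group and the chlorine would draw the largest lobe of the alkene's empty orbital onto C9. It mistakenly took the filled orbital of the nitrile oxide, which is in fact largest on the oxygen, to be largest on C7, and reasoned that this orbital would dominate through overlap with that empty orbital, so that C7 should bond to C9. The forecaster argued that the methyl-bearing C7 would have trouble approaching C1, and that the slender O5 should tolerate that approach. On that mistaken orbital picture, the forecaster judged that both effects would point the same way. The forecaster expected that the substituted carbon at oxygen path would have the lower barrier.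

What follows is electronic energy at ωB97M-V/def2-TZVP on geometries from B3LYP-D3(BJ)/def2-SVP in the gas phase wherever nothing else is named, with each barrier counted from the separated molecules. For the two barriers, the blind forecast that the substituted carbon at oxygen path would have the lower barrier does not hold: the barrier in electronic energy above the separated molecules at ωB97M-V/def2-TZVP//B3LYP-D3(BJ)/def2-SVP in the gas phase on the substituted carbon at oxygen path, 11.3 kcal/mol, and that on the substituted carbon at carbon path, 11.8 kcal/mol, are about the same. The barrier in electronic energy above the separated molecules at ωB97M-V/def2-TZVP//B3LYP-D3(BJ)/def2-SVP in the gas phase of the substituted carbon at carbon path and that of the substituted carbon at oxygen path lie 0.5 kcal/mol apart, which counts as about the same. The substituted carbon at oxygen path and the substituted carbon at carbon path lie too close to name a winner.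

What can then be said of the two transition states? In both paths the reacting atoms form a ring of five atoms there, and the ester carbonyl group is s-cis to the alkene's reacting double bond. Charges are IAO charges and bond orders are Wiberg bond orders in the IAO basis, at B3LYP-D3(BJ)/def2-SVP. How far have the forming bonds moved at that point? The transition state is early in both paths, and the mean share of their change in bond order that the two forming bonds have made at the transition state of the substituted carbon at carbon path, 31%, is larger than that at the transition state of the substituted carbon at oxygen path, 25%.

How evenly do the two new bonds advance in each path? The calculation finds that the synchronicity at the transition state of the substituted carbon at oxygen path, 0.65, is smaller than that at the transition state of the substituted carbon at carbon path, 0.90. Bond by bond, at the transition state of the substituted carbon at oxygen path, O5-C1 is less advanced than C7-C9.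

Where does the charge sit? At the oxygen terminus of the nitrile oxide, the charge on O5 at the transition state of the substituted carbon at oxygen path, -0.31 e, and that at the transition state of the substituted carbon at carbon path, -0.30 e, are about the same. At its carbon terminus, the charge on C7 at the transition state of the substituted carbon at oxygen path, 0.05 e, is more negative than that at the transition state of the substituted carbon at carbon path, 0.08 e. On the alkene side, the optimised structure has -0.05 e on C1 at the transition state of the substituted carbon at oxygen path and -0.29 e on C9. The other saddle point has -0.10 e on C1 at the transition state of the substituted carbon at carbon path and -0.20 e on C9.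

Beyond the transition states stand the two rings themselves, and the reaction energy in electronic energy between the separate, relaxed molecules of the two sides at ωB97M-V/def2-TZVP//B3LYP-D3(BJ)/def2-SVP in the gas phase on the substituted carbon at carbon path, -45.4 kcal/mol, is higher than that on the substituted carbon at oxygen path, -49.8 kcal/mol. One pair of barriers remains to be set beside those already given: the barrier in electronic energy above the separated molecules at B3LYP-D3(BJ)/def2-SVP in the gas phase on the substituted carbon at carbon path, 7.5 kcal/mol, is higher than that on the substituted carbon at oxygen path, 6.3 kcal/mol.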